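Question: how does the N-methyl amide `CNC(=O)CC(C)C(C)C` break apart in one step into the aldehyde `CC(C)C(C)CC=O` and the imine `C=N`, where does the transition state lie along that path, and how high is the barrier?

Start with the drawn structures, written with labels as `CC(C)C(C)C[C:7](=O)[NH:8][CH3:3]>>CC(C)C(C)C[CH:7]=O.[NH:8]=[CH2:3]`. The carbonyl carbon C7 carries its oxygen, a methylene group that leads into the branched alkyl chain, and the nitrogen N8. N8 bears one hydrogen and the methyl carbon C3. H3 is one of the hydrogens on C3. Reading reactant against products, C3-H3 breaks, C7-H3 forms and N8-C7 breaks, while C3-N8 rises to a double bond. H3 therefore passes from one carbon to another across the nitrogen that links them. At the transition state the reacting atoms C3, N8, C7 and H3 form a ring of four atoms. The alkyl chain takes no part in any of these changes.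

What would one expect from this alone? The forecaster reasoned that a hydrogen shared between two carbons that are not neighbours should find poor orbital alignment in so small a ring. It thought that donation from the nitrogen should make C7 a poor acceptor for the hydrogen, and that the partial double-bond character of the amide link should make that link strong. The forecaster argued that nothing would stabilise a developing charge or radical, so the barrier should be very high; that premise is mistaken, since the nitrogen lone pair can stabilise a positive charge or radical at C3. The forecaster expected the hydrogen to move more cheaply than the heavy framework separates, so C3-H3 should give way before N8-C7 stretches. It reasoned that a costly overall step should push the transition state toward the product side. The forecaster concluded that the path should run in two distinguishable stages through one saddle point.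

Now follow the path from the reactant end. Two conventions are needed: barriers are counted from the minimum at the reactant end of the path; unless something else is named they are given in electronic energy, in the gas phase, at B3LYP-D3(BJ)/def2-SVP, and by bond order is meant the Wiberg bond order in the IAO basis.

The place to look on the way up is the four-atom ring itself, meaning the distance from H3 to C7 and the two bonds that are to be given up. In the calculation, at 24% of the stretch of the path in which the bonds change the electronic energy at B3LYP-D3(BJ)/def2-SVP in the gas phase is 36.2 kcal/mol above the minimum at the reactant end of the path, with C7-H3 at 1.96 Å (bond order 0.03), C3-H3 at 1.12 Å (0.92), N8-C7 at 1.59 Å (0.90).

Where is the top of the climb? The transition state lies at 65% of the stretch of the path in which the bonds change. The saddle point stands for a 91.9 kcal/mol barrier in electronic energy above the minimum at the reactant end of the path at B3LYP-D3(BJ)/def2-SVP in the gas phase. A single-point energy on the same geometry gives a 91.6 kcal/mol barrier in electronic energy above the minimum at the reactant end of the path at ωB97M-V/def2-TZVP//B3LYP-D3(BJ)/def2-SVP in the gas phase. On the height, the blind forecast of 80.0 kcal/mol for the barrier in electronic energy above the minimum at the reactant end of the path at B3LYP-D3(BJ)/def2-SVP in the gas phase came out 11.9 kcal/mol too low. As to the place of the saddle point, the blind forecast that the transition state would be late does not hold: judged by how far the bond changes have come, the transition state is central.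

How do the two breaking bonds compare there? At the transition state, N8-C7 and C3-H3 are about equally far along. Concerning the sequence, the blind forecast that C3-H3 would change before N8-C7 along the path gets no firm call: the numbers point both ways, with N8-C7 the more stretched early in the climb and C3-H3 ahead in its loss of bond order beyond the saddle point. The forecast that the path would run in two stages does not hold: along the path the bonds change in one stage.

Beyond the saddle point, the thing to inspect is where H3 now sits between its two carbons and what remains of the link between nitrogen and carbonyl carbon: at 75% of the stretch of the path in which the bonds change the electronic energy at B3LYP-D3(BJ)/def2-SVP in the gas phase is 85.1 kcal/mol above the minimum at the reactant end of the path, with C7-H3 at 1.18 Å (bond order 0.72), C3-H3 at 1.67 Å (0.12), N8-C7 at 1.98 Å (0.29).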